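`O=S(=O)(c1ccc(C(F)(F)F)cc1)n1c[c:2]([NH:6][C:3](=[O:5])[c:8]2[cH:1]ccc[n:7]2)cn1`
I begin at the far end, at the trifluoromethyl group on the benzene ring. Across that ring sits the sulfonyl group. Its sulfur holds a ring nitrogen of the pyrazole. I walk round the pyrazole to C2. From C2 I step to N6, which carries H6. From N6 I step to C3, which carries O5 and joins C8 of the pyridine ring. N7 sits next to C8 in that ring. The bond C3-N6 is the moving part. Start and end share this drawing. The motion is a rotation about the carbon-nitrogen bond in an N-aryl amide. I need the start, the saddle point and the end. Both geometries and energies were obtained with a neural network potential, OrbMol v2.

The forecaster began by reading the start as the strained cis amide, with H6 on the side of O5 and the pyrazole ring pushed beside the pyridine ring. The end looked like the usual trans amide, with C2 beside O5 and H6 pointing at N7 while the pyridine stayed flat and conjugated with the carbonyl. The forecaster therefore placed the end well below the start, adding relief of the clash between the rings and a new hydrogen bond from H6 to N7 to the ordinary gain of a secondary amide. The barrier, in this thinking, was set by loss of donation from the N6 lone pair into the carbonyl, and the electron-poor sulfonyl-bearing pyrazole competed too weakly for that lone pair to erode the amide resonance, while the pyridyl carbonyl stayed fairly electrophilic. Counted from the trans form the climb looked sizeable, with the hydrogen bond lost as well, and starting from the raised cis minimum took a good part of it away. At the saddle the forecaster pictured N6 partly pyramidal and out of conjugation, with C3-N6 stretched toward a single bond.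

The potential was trained to match ωB97M-V with def2-TZVPD. I start with the energy profile. Numbers mean gas-phase electronic energy, counted from the first minimum, unless said otherwise. I read off a climb of 15.8 kcal/mol in electronic energy to the saddle point and a free energy barrier of 15.3 kcal/mol at 298 K (low modes treated after Grimme). The barrier belongs to one starting conformer. The forecast of 12.5 kcal/mol for the barrier in electronic energy lay 3.3 kcal/mol too low. Just one of the two ways over the top was computed. I move on to the ends of the path. Counted from the start, the final form is 9.6 kcal/mol lower in electronic energy. For the end minus the start in electronic energy the forecast was -7.0 kcal/mol, 2.6 kcal/mol too high. The free energy of the step at 298 K comes to -8.8 kcal/mol. I also note a barrier of 25.4 kcal/mol in electronic energy for the way back.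

Now I watch the atoms around N6. The side of O5 is held by H6 before the turn and by C2 after the turn. The dihedral angle O5-C3-N6-H6 moves from about 0° before the turn to 68° in the transition state and to about 180° after the turn. At the saddle point the torsion O5-C3-N6-C2 comes to -58°; it is about -165° before the turn and about 0° after the turn. At the saddle point H6 and C2 straddle the carbonyl plane and lean toward O5. Before the turn the sum of the three bond angles at N6 is 358°, at the saddle point about 335°, after the turn 360°. Then I check the bonds at C3. C3-N6 is 1.37 Å before the turn, 1.44 Å in the transition structure and 1.36 Å after the turn. For the axis at the transition state the guess was 1.43 Å, 0.01 Å too short. C3-O5 passes from 1.22 Å before the turn to 1.20 Å in the transition structure and to 1.22 Å after the turn. C3-C8 goes from 1.51 Å before the turn to 1.50 Å at the saddle and to 1.51 Å after the turn. Last I follow H6 toward the pyridine ring. The contact H6···N7 is 3.8 Å before the turn, 3.5 Å at the saddle and 2.2 Å after the turn. Before the turn the twist about C3-C8 (zero when flat) is about 25°, at the saddle point about 15°, after the turn about 5°. The pyrazole ring hangs from N6 through C2. A turn about N6-C2 comes with the motion.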